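Both paths start from one molecule, `C[C@@H:7]1[C:4](=O)[CH:3]=[C:5]1C1CCCC1`. It holds a four-membered ring that carries a methyl group and a cyclopentyl group. Going round that ring, C4 is the carbonyl carbon, C3 is bonded to C4 and doubly bonded to C5, C5 carries the cyclopentyl group, and C7 carries the methyl group and is bonded to C4.

Which bonds change? The drawn reaction is the same on both paths in its connections, and one branch of it is `C[C@@H:7]1[C:4](=O)[CH:3]=[C:5]1C1CCCC1>>C/[CH:7]=[C:5](\C1CCCC1)[CH:3]=[C:4]=O`. One bond breaks, C4-C7, and the ring opens. In the same step, C5-C7 rises to a double bond, C3-C5 drops to a single bond, and C4-C3 rises to a double bond.

With the same bonds changing on both paths, what tells them apart? The new alkene does. The E-alkene path ends at `C/[CH:7]=[C:5](/[CH:3]=[C:4]=O)C1CCCC1`, and the Z-alkene path ends at `C/[CH:7]=[C:5](\[CH:3]=[C:4]=O)C1CCCC1`. These two products have the same atoms and the same connections; the arrangement about C5-C7 is what differs.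

How far has the breaking bond come at each transition state? Bond orders are Wiberg bond orders in the IAO basis, at B3LYP-D3(BJ)/def2-SVP. On the branch to the E-alkene, C4-C7 has covered 55% of the way to its product bond order at the E-alkene transition state. On the branch to the Z-alkene, C4-C7 has covered 58% of the way to its product bond order at the Z-alkene transition state. As for their place on the path, the transition state is central in both paths.

How high does each transition state stand above the shared reactant, and which branch has the smaller barrier? The level here is ωB97M-V/def2-TZVP//B3LYP-D3(BJ)/def2-SVP in the gas phase and the kind of energy electronic energy, save where another is named; a barrier is measured from the reactant at its lowest located minimum. Set side by side, going from the Z-alkene path to the E-alkene path lowers the barrier in electronic energy above the reactant at its lowest located minimum at ωB97M-V/def2-TZVP//B3LYP-D3(BJ)/def2-SVP in the gas phase by 3.9 kcal/mol, from 32.5 kcal/mol to 28.6 kcal/mol. In the calculation, the E-alkene path is favoured over the Z-alkene path, of the paths computed.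

Does the breaking bond set the two transition states apart? The share of its change in bond order that C4-C7 has made at the Z-alkene transition state, 58%, and that at the E-alkene transition state, 55%, are about the same.

What about the two products, each measured against the reactant they share? The two alkenes are isomers of that one ring, and each path has its own reaction energy. In the calculation, the reaction energy in electronic energy between the reactant and the product, each at its lowest located minimum at ωB97M-V/def2-TZVP//B3LYP-D3(BJ)/def2-SVP in the gas phase on the E-alkene path, 1.9 kcal/mol, is higher than that on the Z-alkene path, 0.8 kcal/mol.

What does the method used for the geometries give for the same two transition states? The barrier in electronic energy above the reactant at its lowest located minimum at B3LYP-D3(BJ)/def2-SVP in the gas phase on the Z-alkene path, 29.6 kcal/mol, is higher than that on the E-alkene path, 25.6 kcal/mol.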